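`[CH:2]#[N+:7][CH2-:6].CC(C)[C:5]#[CH:4]>>CC(C)[C:5]1=[CH:4][CH2:6][N:7]=[CH:2]1`

`[CH:2]#[N+:7][CH2-:6].COC[C:5]#[CH:4]>>COC[C:5]1=[CH:4][CH2:6][N:7]=[CH:2]1`

One class holds both reactions shown: taken from left to right as drawn, either one is a 1,3-dipolar cycloaddition of a nitrile ylide to an alkyne.

The single change between the two: the group on C5, isopropyl in the isopropyl member and methoxymethyl in the methoxymethyl member. Left-hand side of each reaction: the same nitrile ylide, with N7 between C2 and C6, a positive charge on N7 and a negative charge on C6, plus a terminal alkyne with C4 at the open end and C5 carrying the group. Right-hand side of each: one neutral molecule. The new bonds there are C2-C5 and C6-C4. Each product has a five-membered ring. C5-C4 is triple on the left-hand side and double on the right-hand side, and the carbon-nitrogen triple bond of the ylide is a carbon-nitrogen double bond in the ring. No bond is gone outright. On both sides the group sits directly on C5, an atom whose bonds change: through a carbon carrying two methyl groups in the isopropyl member, through a methylene carbon carrying the ether oxygen in the methoxymethyl member.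

The same structures, those optimised at B3LYP-D3(BJ)/def2-SVP, are used at both levels; a difference of 1.0 kcal/mol or less is too close to call; above that, the lower reaction energy is the more negative or less positive one; what is compared throughout is the electronic reaction energy in the gas phase; both reaction energies are defined alike: the difference between the separate, relaxed molecules of the two sides, with the left-hand side subtracted.

The isopropyl member's reaction energy at B3LYP/def2-SVP amounts to -86.1 kcal/mol, the methoxymethyl member's to -88.3 kcal/mol; the two differ by 2.2 kcal/mol, with the methoxymethyl member the lower.

Taken at B3LYP-D3(BJ)/def2-SVP, the reaction energy is -91.9 kcal/mol in the isopropyl member's case and -93.7 kcal/mol in the methoxymethyl member's; the two differ by 1.8 kcal/mol, with the methoxymethyl member the lower.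

The difference, the methoxymethyl member's reaction energy less the isopropyl member's, is itself a reaction energy: that of a formal exchange, the methoxymethyl member's reaction run forwards and the isopropyl member's run backwards.

Between B3LYP/def2-SVP and B3LYP-D3(BJ)/def2-SVP the shifts in reaction energy are -5.8 kcal/mol for the isopropyl member, -5.4 kcal/mol for the methoxymethyl member; the difference between the two changes by 0.4 kcal/mol, from -2.2 kcal/mol to -1.8 kcal/mol.

Within the class (330 counted pairs from 305 reactions), a pair's difference changes by a median of 0.7 kcal/mol, against 7.0 kcal/mol for a reaction energy alone, both as sizes; in eight pairs out of ten the change is 1.4 kcal/mol or less; of 218 pairs with a lower member at B3LYP/def2-SVP, that member is still the lower at B3LYP-D3(BJ)/def2-SVP in 161, the other one in 1, and the call is too close in 56; this pair was itself counted for the class.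

On a further pair from this class, take the difference at B3LYP-D3(BJ)/def2-SVP to be its value at B3LYP/def2-SVP: within 1.4 kcal/mol of that value eight times out of ten; in 161 of the 218 ranked pairs the lower member stays the same; a difference changes by 0.7 kcal/mol in the median, a reaction energy on its own shifts by 7.0 kcal/mol: at least twice as much; what is measured is the change of level, not the error of either level.

Held against that rule, this pair's difference changes by 0.4 kcal/mol, within the rule's 1.4 kcal/mol; the methoxymethyl member stays the lower member, at B3LYP/def2-SVP and at B3LYP-D3(BJ)/def2-SVP.

How often such an estimate holds was counted on some computed cases of the class; for further cases it may hold less often.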